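Two bonds have to be made in `CC(=O)[C:2](C)=[N+:7]=[N-:5].C[C:8]#[C:3]c1ccco1>>CC(=O)[C@@:2]1(C)[N:7]=[N:5][C:3](c2ccco2)=[C:8]1C`: C2-C8 and N5-C3. No bond is broken outright. C2-N7 drops to a single bond, and C8-C3 drops to a double bond. C2 carries a methyl group and a carbonyl group, C3 carries a furan ring, and C8 carries a methyl group. As drawn, the product has a ring of five atoms: C2, N7, N5, C3 and C8.

As drawn, from left to right, this step is a 1,3-dipolar cycloaddition of a diazo compound to an alkyne.

A barrier in a paper is always a barrier at some level. I want to see this one at several. The saddle point and the minima on both sides were optimised at B3LYP-D3(BJ)/def2-SVP, and every other level here is a single point on those structures. At that saddle point the reacting atoms form a ring of five atoms, with the carbonyl group on C2 s-trans.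

What does the dispersion term do to the barrier? What does a change of level do to it on those same structures? How high is the barrier at each level, and what is the reaction energy at each?

What follows is electronic energy at B3LYP-D3(BJ)/def2-SVP in the gas phase, with each barrier counted from the separated molecules, wherever nothing else is named.

Start with the dispersion term. At B3LYP-D3(BJ)/def2-SVP, in electronic energy, the D3(BJ) dispersion term lowers the barrier, counted from the separated molecules, by 9.7 kcal/mol. Now keep the structures and change the level. Going from B3LYP-D3(BJ)/def2-SVP to B3LYP/6-31G(d)//B3LYP-D3(BJ)/def2-SVP, in electronic energy in the gas phase, raises the barrier, counted from the separated molecules, by 8.3 kcal/mol. One further level remains on the same structures. Going from B3LYP-D3(BJ)/def2-SVP to M06-2X/6-31G(d)//B3LYP-D3(BJ)/def2-SVP, in electronic energy in the gas phase, raises the barrier, counted from the separated molecules, by 1.6 kcal/mol.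

Now for the barriers themselves, in the same order. The starting point for all of this is a barrier of 14.1 kcal/mol in electronic energy above the separated molecules at B3LYP-D3(BJ)/def2-SVP in the gas phase. Next comes a barrier of 23.8 kcal/mol in electronic energy above the separated molecules at B3LYP/def2-SVP//B3LYP-D3(BJ)/def2-SVP in the gas phase. The calculation then has a barrier of 22.4 kcal/mol in electronic energy above the separated molecules at B3LYP/6-31G(d)//B3LYP-D3(BJ)/def2-SVP in the gas phase. For the remaining level, the step shows a barrier of 15.7 kcal/mol in electronic energy above the separated molecules at M06-2X/6-31G(d)//B3LYP-D3(BJ)/def2-SVP in the gas phase.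

The same four levels also price the whole step, from the two starting molecules to the ring. For the ring as drawn, the calculation has a reaction energy that comes to -48.4 kcal/mol in electronic energy between the separate, relaxed molecules of the two sides at B3LYP-D3(BJ)/def2-SVP in the gas phase. Beside it stands a reaction energy that comes to -38.6 kcal/mol in electronic energy between the separate, relaxed molecules of the two sides at B3LYP/def2-SVP//B3LYP-D3(BJ)/def2-SVP in the gas phase. The third figure is a reaction energy that comes to -41.1 kcal/mol in electronic energy between the separate, relaxed molecules of the two sides at B3LYP/6-31G(d)//B3LYP-D3(BJ)/def2-SVP in the gas phase. The fourth is a reaction energy that comes to -53.8 kcal/mol in electronic energy between the separate, relaxed molecules of the two sides at M06-2X/6-31G(d)//B3LYP-D3(BJ)/def2-SVP in the gas phase.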